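Start with what the forecaster could see: two structures, the bonds that change, the level, the medium and the question. What it could not see was any number from the calculation. You are about to stand where it stood, so put the reaction in front of you and read it slowly: `[CH2:9]=[NH+:2][CH2-:6].COc1cccc(C[C:7]#[CH:8])c1>>COc1cccc(C[C:7]2=[CH:8][CH2:9][NH:2][CH2:6]2)c1`.

The step drawn here, read from left to right, is a 1,3-dipolar cycloaddition of an azomethine ylide to an alkyne.

Partner A is `[CH2:9]=[NH+:2][CH2-:6]`, which bears N2, C6 and C9, and partner B is `[CH:8]#[C:7]Cc1cccc(OC)c1`, which bears C7 and C8.

What can you read off the drawing? In partner A, N2 carries a hydrogen and a formal positive charge, and it stands between C9 and C6. C9 is drawn with a double bond to N2, and C6 is drawn with a formal negative charge. In partner B, C7 and C8 share the triple bond. C8 is the end of the alkyne and carries a hydrogen, while C7 carries a methylene group that leads to the methoxyphenyl ring.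

What must happen on the way to the product? Two bonds form, C9-C8 and C6-C7, and C9-N2 drops to a single bond. The product has a five-membered ring of N2, C6, C7, C8 and C9, with a double bond between C7 and C8, and the drawn charges are gone.

Now follow the forecaster's reasoning. The forecaster reasoned that the ylide would be a very reactive dipole that would add readily even to unactivated multiple bonds. It judged that the methylene group on C7 would be neither a strong acceptor nor a strong donor. The forecaster concluded that the barrier from the separated molecules would be low.

And the transition state? The forecaster argued that a strongly exothermic step would have an early transition state with two long forming bonds. It expected C9-C8 to be the shorter and more developed bond because it would join the terminal alkyne carbon to the unsubstituted ylide terminus. The substituent on C7 should hold C6-C7 back, and that bond should be the longer one.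

Now turn to the calculation, and take the energies one at a time. To begin with, what follows is enthalpy at ωB97M-V/def2-TZVP on geometries from B3LYP-D3(BJ)/def2-SVP in the gas phase, with each barrier counted from the separated molecules, wherever nothing else is named. The overall balance of the step comes to a reaction energy of -83.6 kcal/mol at ωB97M-V/def2-TZVP//B3LYP-D3(BJ)/def2-SVP in the gas phase, in enthalpy, between the separate, relaxed molecules of the two sides.

How high is the climb? You meet three figures, and you should keep their starting points apart. One is an 8.3 kcal/mol barrier at ωB97M-V/def2-TZVP//B3LYP-D3(BJ)/def2-SVP in the gas phase, in enthalpy, above the complex of the two partners. Another is a 5.4 kcal/mol barrier at B3LYP/6-31G(d)//B3LYP-D3(BJ)/def2-SVP in the gas phase, in enthalpy, above the separated molecules. The third is a 1.4 kcal/mol barrier at ωB97M-V/def2-TZVP//B3LYP-D3(BJ)/def2-SVP in the gas phase, in enthalpy, above the separated molecules. The blind forecast of 8.0 kcal/mol for the barrier in enthalpy above the separated molecules at ωB97M-V/def2-TZVP//B3LYP-D3(BJ)/def2-SVP in the gas phase turned out 6.6 kcal/mol too high.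

What does the path look like? The path runs in one stage, and the saddle point has a single imaginary frequency of 312i cm-1. There the reacting atoms form a ring of five atoms.

Now take the distances one bond at a time. The optimised structure has a C9-C8 distance of 2.52 Å at the transition state. The forecast of 2.25 Å for C9-C8 turned out 0.27 Å too short. For the other new bond, the same structure has a C6-C7 distance of 2.49 Å. The forecast of 2.35 Å for C6-C7 turned out 0.14 Å too short, which counts as a hit. For scale, compare a C9-C8 distance of 1.51 Å at the product end of the path and a C6-C7 distance of 1.52 Å. What does the motion across the saddle look like? C9-C8 makes up 47% of the stretching of the two forming bonds in the imaginary mode, and C6-C7 makes up 53% of the stretching of the two forming bonds in the imaginary mode.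

Next come the electrons. By bond order is meant the Wiberg bond order in the IAO basis, by charge the IAO charge, at B3LYP-D3(BJ)/def2-SVP. Partner A has the HOMO of partner A at -4.3 eV at B3LYP-D3(BJ)/def2-SVP and the LUMO of partner A at 0.1 eV at B3LYP-D3(BJ)/def2-SVP. Partner B has the HOMO of partner B at -6.0 eV at B3LYP-D3(BJ)/def2-SVP and the LUMO of partner B at -0.2 eV at B3LYP-D3(BJ)/def2-SVP. Which pairing has the narrower gap? The gap from the HOMO of partner A to the LUMO of partner B at B3LYP-D3(BJ)/def2-SVP, 4.1 eV, is smaller than the gap from the HOMO of partner B to the LUMO of partner A at B3LYP-D3(BJ)/def2-SVP, 6.1 eV. And the charge? Partner A has given up 0.13 e of charge at the transition state, and partner B has taken up 0.13 e of charge at the transition state.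

How far have the bonds come? The bond order of C9-C8 at the transition state, 0.21, and that of C6-C7, 0.20, are about the same. Among the bonds of the two partners, the calculation has a bond order of 1.36 for C9-N2 at the transition state, a bond order of 1.36 for N2-C6 and a bond order of 2.65 for C8-C7. At the transition state, C9-C8 and C6-C7 are about equally far along. In terms of progress, C9-C8 has made 21% of its change in bond order at the transition state, and C6-C7 has made 20% of its change in bond order. Put as one figure, the two forming bonds have made 21% of their change in bond order on average. The blind forecast that the transition state would be early holds: this is an early transition state.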